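Which bonds have to be made and broken, and between which named atoms, in `C[N:5]=[C:2]=Nc1ccccc1Cl.C[C:7](=[O:3])[OH:8]>>C[NH:5]/[C:2](=N/c1ccccc1Cl)[O:3][C:7](C)=[O:8]`?

The step drawn here, read from left to right, is an addition of a carboxylic acid to a carbodiimide over a ring of six, giving the O-acylisourea.

The bonds to make are N5-H8 and C2-O3, and the bond to break is O8-H8. Two molecules stand on the left. The first, `C[N:5]=[C:2]=Nc1ccccc1Cl`, is a carbodiimide with C2 as its central carbon; a methyl group sits on N5, and the other nitrogen of C2 bears a phenyl ring with chlorine on the ring carbon next to the one joined to that nitrogen. The second, `C[C:7](=[O:3])[OH:8]`, is acetic acid, in which O3 is the carbonyl oxygen and O8 the hydroxyl oxygen that holds H8. One molecule stands on the right, `C[NH:5]/[C:2](=N/c1ccccc1Cl)[O:3][C:7](C)=[O:8]`, and it contains every atom of the two on the left. In it the carbon C2 and the acetyl carbon C7 are linked through O3. N5-C2 drops to a single bond, leaving N5 as an amine nitrogen with the former H8 on it. The remaining double bond at C2 runs to the nitrogen with the chlorophenyl ring. The two oxygens of the acid change roles: O3-C7 drops to a single bond, and C7-O8 rises to a double bond. O8, a hydroxyl oxygen on the left, is the carbonyl oxygen of the acetyl group on the right, and O3, a carbonyl oxygen on the left, is the bridging oxygen.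

In this class two molecules become one; everything here is at B3LYP-D3(BJ)/def2-SVP in the gas phase, the geometries and harmonic frequencies too; both reaction energies are taken between the separate, relaxed molecules of the two sides, the reactant side's energy being taken off the product side's. The correction of this step is +2.9 kcal/mol: its reaction energy is -22.7 kcal/mol in electronic energy and -19.8 kcal/mol with zero-point energy. The correction is a change in zero-point energy, the energy that every vibration keeps even at absolute zero: one molecule made from two has more vibrations than the two had together. Across all classes, over 22,029 computed steps in which two molecules become one (none larger than 28 non-hydrogen atoms), the corrections centre on a median of +4.5 kcal/mol, with four in five between +3.4 kcal/mol and +5.6 kcal/mol; for a similar step of a class not counted here: add 4.5 kcal/mol to its electronic reaction energy; margin 1.1 kcal/mol. That margin comes from the classes counted, most of them cycloadditions, and holds less often outside them. +2.6 kcal/mol is the median correction of 49 counted steps of this one class; four in five of them lie from +2.4 kcal/mol to +2.9 kcal/mol; this step lies at the upper end of that range. The reaction energy with zero-point energy of a further step of this class is estimated by its electronic reaction energy plus 2.6 kcal/mol, the margin being 0.3 kcal/mol, as far as that range reaches from the median; the two margins come from how far the corrections scatter; the error of the level itself is in neither. Here the rule by the count of molecules yields -18.2 kcal/mol and the calculation -19.8 kcal/mol: a gap of 1.6 kcal/mol, outside that rule's margin of 1.1 kcal/mol. The class's rule on this step: -22.7 kcal/mol plus 2.6 kcal/mol gives -20.1 kcal/mol, 0.3 kcal/mol from the computed -19.8 kcal/mol, inside the class's margin of 0.3 kcal/mol; the nearer estimate is the class's.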